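How high is the barrier for `C[CH:9](C)[CH2:8][NH:5][CH2:1]N>>N/[CH:1]=[NH+:5]/[CH2-:8].C[CH2:9]C`, and what does its transition state look like?

At first sight the forecaster pictured a concerted fragmentation. Look at the drawing with me before we follow that thought any further. C1 carries an amino group and H1, and it is bonded to N5. N5 is bonded to C8, and C8 is bonded to C9, which carries two methyl groups. The C9-H1 bond forms, while C9-C8 and C1-H1 break, and C1-N5 rises to a double bond. Propane, `CCC`, leaves, and the other fragment, `[CH2-:8]/[NH+:5]=[CH:1]/N`, has a positive charge on N5 and a negative charge on C8.

Now follow the forecaster's reasoning from that drawing. Although the carbanion in this azomethine ylide is stabilised by conjugation with the adjacent iminium, the forecaster mistakenly argued that nothing would stabilise this separation of charge. It reasoned that the product side would therefore be very high in energy. The forecaster judged that the amino group on C1 would help only slightly. It expected the barrier to be set by the cost of breaking a strong carbon-carbon single bond and generating what it wrongly took to be an unstabilised carbanion. The forecaster reasoned that a strongly endothermic step should have a late transition state. That transition state should resemble the charge-separated product. The forecaster expected the C1-H1 bond to be stretched well past the midpoint of the transfer. It expected the C9-H1 bond to be nearly formed.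

With that forecast in mind, we can turn to the calculation, beginning with the energy. Barriers are counted from the minimum at the reactant end of the path; unless something else is named they are given in electronic energy, in the gas phase, at M06-2X/def2-TZVP//B3LYP-D3(BJ)/def2-SVP. For this fragmentation the calculation gives a barrier of 87.7 kcal/mol in electronic energy above the minimum at the reactant end of the path at M06-2X/def2-TZVP//B3LYP-D3(BJ)/def2-SVP in the gas phase. The blind forecast of 82.0 kcal/mol for the barrier in electronic energy above the minimum at the reactant end of the path at M06-2X/def2-TZVP//B3LYP-D3(BJ)/def2-SVP in the gas phase lies 5.7 kcal/mol under the calculated value. For the step as a whole it has a 50.8 kcal/mol reaction energy in electronic energy between the minima at the two ends of the path at M06-2X/def2-TZVP//B3LYP-D3(BJ)/def2-SVP in the gas phase.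

Next comes the geometry of the saddle point, which has a single imaginary frequency of 1209i cm-1. The ring of reacting atoms at the transition state has five members: C1, N5, C8, C9 and H1. Take the hydrogen's new partner to begin with, where the path gives C9-H1 measuring 1.10 Å at the product end of the path and C9-H1 measuring 1.46 Å at the transition state. The forecast of 1.35 Å for C9-H1 is 0.11 Å shorter than the calculated value. The bond that H1 leaves has C1-H1 measuring 1.11 Å at the reactant end of the path and C1-H1 measuring 1.33 Å at the transition state. The forecast of 1.45 Å for C1-H1 is 0.12 Å longer than the calculated value. The carbon-carbon bond has C9-C8 measuring 1.55 Å at the reactant end of the path and C9-C8 measuring 2.65 Å at the transition state.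

What moves in the imaginary mode? C9-H1 makes up 54% of the stretching of the three forming and breaking bonds in the imaginary mode, and C1-H1 makes up 46% of the stretching of the three forming and breaking bonds in the imaginary mode. C9-C8 makes up 0% of the stretching of the three forming and breaking bonds in the imaginary mode.

Now we can ask how far each bond has come, and for that we need one definition. Bond orders are Wiberg bond orders in the IAO basis and charges are IAO charges, at B3LYP-D3(BJ)/def2-SVP. The three forming and breaking bonds show a bond order of 0.41 for C9-H1 at the transition state, a bond order of 0.34 for C9-C8 and a bond order of 0.52 for C1-H1. The two bonds to nitrogen show a bond order of 1.36 for C8-N5 and a bond order of 1.06 for C1-N5. Set against the two ends of the path, C9-H1 has made 44% of its change in bond order, and C1-H1 has made 44% of its change in bond order. C9-C8 has made 65% of its change in bond order. The three forming and breaking bonds have made 51% of their change in bond order on average. The blind forecast that the transition state would be late does not hold: the saddle point is central.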